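Note to self: start from the drawing and from what hangs on the reacting atoms. In `C[C:6]([O:8][CH2:3][C:7](c1cccc([N+](=O)[O-])c1)=[CH2:1])=[S:4]>>C[C:6](=[O:8])[S:4][CH2:1][C:7](c1cccc([N+](=O)[O-])c1)=[CH2:3]`, C6 carries a methyl group, C7 carries a phenyl ring with a nitro group meta to C7, and C1 and C3 are methylene carbons. C7 is the central carbon of the allyl unit, so the ring sits on its middle atom, and the two ends, C1 and C3, carry hydrogens and no other substituent. As drawn, from left to right, this step is a [3,3] rearrangement of an O-allylic thiono compound to the S-allylic thiolo compound, drawn as one step.

Left side: `[CH2:1]=[C:7]([CH2:3][O:8][C:6](C)=[S:4])c1cccc([N+](=O)[O-])c1` is an ester with sulfur in place of the carbonyl oxygen, a thiocarbonyl group whose other oxygen, O8, is tied to the allyl unit through C3. The alkene of that unit is the terminal one between C7 and C1. Right side: `[CH2:3]=[C:7]([CH2:1][S:4][C:6](C)=[O:8])c1cccc([N+](=O)[O-])c1` is a thioester, an acetyl group on sulfur, with the allyl unit now tied to S4 through C1 and its alkene now between C7 and C3.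

New on the product side is S4-C1, which forms between the sulfur of the thiocarbonyl group and the alkene end of the reactant. Gone is O8-C3, which breaks at the methylene carbon that held the oxygen. At the acyl carbon, C6-O8 rises to a double bond and S4-C6 drops to a single bond. In the allyl unit, C3-C7 rises to a double bond and C7-C1 drops to a single bond.

Electronic energies in the gas phase are used throughout; reaction energies are differences between the reactant and the product, each at its lowest located minimum; the two levels differ in how the energy is computed, not in the structures: the geometries are those of B3LYP-D3(BJ)/def2-SVP. For this step the calculation gives a reaction energy of -13.4 kcal/mol at B3LYP-D3(BJ)/def2-SVP and of -13.7 kcal/mol at ωB97M-V/def2-TZVP: a shift of -0.3 kcal/mol. Within the class, over 344 counted steps, the median shift is -1.3 kcal/mol, with eight of ten between -1.9 kcal/mol and -0.8 kcal/mol; this step, one of those counted, lies over that span. With a further step of this class in hand, take 1.3 kcal/mol off the value at B3LYP-D3(BJ)/def2-SVP, and the result estimates that step's reaction energy at ωB97M-V/def2-TZVP, give or take 0.6 kcal/mol (how far that span reaches from its median); the margin tells how well the one level can stand in for the other in this class, not how accurate either is. This step by the rule: -13.4 kcal/mol less 1.3 kcal/mol comes to -14.7 kcal/mol; the value computed at ωB97M-V/def2-TZVP is -13.7 kcal/mol, 1.0 kcal/mol away, outside the margin.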